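The forecaster could see the drawn structures, the list of bonds that change and what was asked, and nothing that a calculation delivers. The reactant is `[H]/[O+]=[N:4]/[N:7]([CH:5]=C)[CH2-:3]`, the product `C=[CH:5][N:4](O)[N:7]=[CH2:3]`. As drawn, the reactant carries two formal charges, a positive one on the protonated oxygen attached to N4 and a negative one on the methylene carbon C3 attached to N7. The product is drawn with no formal charge at all. The vinyl group hangs on N7 through C5 in the reactant and on N4 in the product. N4-C5 forms and C5-N7 breaks, while C3-N7, drawn single in the reactant, rises to a double bond and the double bond between N4 and the oxygen drops to a single bond. N4, C5 and N7 are the three atoms of the ring at the transition state.

The forecaster reasoned that the negative carbon and the nitrogen next to the positive oxygen were primed to exchange electron density. It reasoned that wiping out both formal charges should make the step strongly exothermic. The forecaster thought that the vinyl group would help by spreading out whatever partial charge develops on the migrating carbon. With that driving force and an unfavourable charge separation in the reactant, it expected an easy climb for a shift of this kind. The forecaster pictured C5 bridging both nitrogens, and it expected the carbon to sit closer to N7 than to N4. The breaking bond should in its view be stretched only to a limited degree, and the forming bond should remain long. The forecaster concluded that the transition state would be early.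

The RGD1 data set gives the saddle point and the energies: electronic energies at B3LYP-D3/TZVP in the gas phase, each side as the set optimised it. Ours, on the set's geometries, are the bond orders (Wiberg, IAO basis) and the IAO charges, at B3LYP-D3(BJ)/def2-SVP. The set assigned the saddle point to this reaction with a trained classifier, and it reports no path followed from it at a DFT level.

At the three-membered ring the calculation gives 1.77 Å for N4-C5 and 1.63 Å for C5-N7 at the transition state. The bond orders it gives there are N4-C5 with a bond order of 0.48 and C5-N7 with a bond order of 0.64. The bond to the methylene carbon appears as C3-N7 with a bond order of 1.55. On how much of its change each ring bond has made: N4-C5 stands at 44% of its change in bond order, and C5-N7 stands at 36% of its change in bond order. The charges that the calculation gives on the three ring atoms are -0.02 e on N4, 0.04 e on C5 and 0.00 e on N7.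

Then the energies. The calculation gives a 47.2 kcal/mol barrier above the reactant. For the step as a whole it gives a -18.7 kcal/mol reaction energy. For the way back there is a reverse barrier above the product that comes to 65.9 kcal/mol.

Now the verdicts, item by item. On the height of the climb: the blind forecast of 18.0 kcal/mol for the barrier came out 29.2 kcal/mol too low. On the forming bond: the blind forecast of 2.05 Å for N4-C5 at the transition state came out 0.28 Å too long. On the breaking bond: the forecast of 1.95 Å for C5-N7 came out 0.32 Å too long. On the look of the saddle point: the blind forecast that the transition state would be early does not hold: the saddle point is central.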